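Question: when the ketene `O=[C:6]=[C:2](Cl)Cl` meets the alkyne `CC(C)C[C:1]#[C:8]C(F)(F)F`, which of the two possible ring closures has the lower barrier, and how do the two transition states differ?

Both paths start from these same two molecules, and on each path two bonds form: the carbonyl carbon C6 and the dichlorinated carbon C2 each bond to one end of the triple bond. What differs is which end goes to which ketene carbon. C1 carries the isobutyl group, and C8 carries the trifluoromethyl group. The lighter-group carbon to carbonyl carbon path joins C6 to C1 and C2 to C8: `O=[C:6]=[C:2](Cl)Cl.CC(C)C[C:1]#[C:8]C(F)(F)F>>CC(C)C[C:1]1=[C:8](C(F)(F)F)[C:2](Cl)(Cl)[C:6]1=O`. The heavier-group carbon to carbonyl carbon path joins C6 to C8 and C2 to C1: `O=[C:6]=[C:2](Cl)Cl.CC(C)C[C:1]#[C:8]C(F)(F)F>>CC(C)C[C:1]1=[C:8](C(F)(F)F)[C:6](=O)[C:2]1(Cl)Cl`. Both products hold a four-membered ring. In `CC(C)C[C:1]1=[C:8](C(F)(F)F)[C:2](Cl)(Cl)[C:6]1=O` the carbonyl carbon C6 is bonded to C1, and the trifluoromethyl group stands on C8, the ring carbon bonded to C2. In `CC(C)C[C:1]1=[C:8](C(F)(F)F)[C:6](=O)[C:2]1(Cl)Cl` the carbonyl carbon C6 is bonded to C8 itself. On either path, C2-C6 drops to a single bond and C1-C8 drops to a double bond.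

Three questions are open. How far have the two new bonds come at each transition state? Which of the two has come further? How high is each barrier?

Bond orders are Wiberg bond orders in the IAO basis, at B3LYP-D3(BJ)/def2-SVP. Take the first drawn reaction. Its saddle point shows C2-C8 at 2.80 Å and C6-C1 at 1.76 Å at the transition state of the lighter-group carbon to carbonyl carbon path. On average the two forming bonds stand at 33% of their change in bond order. C6-C1 is further along than C2-C8 at the transition state of the lighter-group carbon to carbonyl carbon path.

The second drawn reaction meets the same questions. The optimised structure has C2-C1 at 2.94 Å and C6-C8 at 1.89 Å at the transition state of the heavier-group carbon to carbonyl carbon path. On average the two forming bonds stand at 23% of their change in bond order. At the transition state of the heavier-group carbon to carbonyl carbon path, C6-C8 is further along than C2-C1.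

The energies come next, and unless the sentence names something else, read every energy as electronic energy at ωB97M-V/def2-TZVP on geometries from B3LYP-D3(BJ)/def2-SVP in the gas phase and every barrier as measured from the separated molecules. How high are the two barriers in the calculation? From the heavier-group carbon to carbonyl carbon path to the lighter-group carbon to carbonyl carbon path the barrier in electronic energy above the separated molecules at ωB97M-V/def2-TZVP//B3LYP-D3(BJ)/def2-SVP in the gas phase goes up by 8.0 kcal/mol, from 15.0 kcal/mol to 23.0 kcal/mol. On the question posed, the heavier-group carbon to carbonyl carbon path is favoured over the lighter-group carbon to carbonyl carbon path, of the paths computed.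

What sets the two transition states apart? Their place on the reaction path is the opening point: the transition state is early in both paths. How do the two compare in the progress of their forming bonds? The mean share of their change in bond order that the two forming bonds have made at the transition state of the lighter-group carbon to carbonyl carbon path, 33%, is larger than that at the transition state of the heavier-group carbon to carbonyl carbon path, 23%. And how evenly do the two bonds form on each path? The synchronicity at the transition state of the heavier-group carbon to carbonyl carbon path, 0.32, is smaller than that at the transition state of the lighter-group carbon to carbonyl carbon path, 0.40.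

How do the two products compare in energy? The reaction energy in electronic energy between the separate, relaxed molecules of the two sides at ωB97M-V/def2-TZVP//B3LYP-D3(BJ)/def2-SVP in the gas phase on the heavier-group carbon to carbonyl carbon path, -58.1 kcal/mol, is lower than that on the lighter-group carbon to carbonyl carbon path, -56.1 kcal/mol. For the level of the geometries, the barrier in electronic energy above the separated molecules at B3LYP-D3(BJ)/def2-SVP in the gas phase on the lighter-group carbon to carbonyl carbon path, 14.8 kcal/mol, is higher than that on the heavier-group carbon to carbonyl carbon path, 8.4 kcal/mol.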